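Let us start with what stands on the board. The hydrogen member is `[H]/[N:1]=[C:5](\C)[C:6](=C)[C:4](C)=O` and the methyl member is `C=[C:6]([C:4](C)=O)/[C:5](C)=[N:1]/C`. In both, an acetyl group hangs by its carbonyl carbon C4 on C6, and C6 also carries a terminal methylene group. Next to C6 sits C5, which bears a methyl group and is doubly bonded to N1. The reaction, written out for the hydrogen member, is `[H]/[N:1]=[C:5](\C)[C:6](=C)[C:4](C)=O>>C=[C:6]=[C:5](C)[NH:1][C:4](C)=O`. The acetyl group moves across: C4-N1 forms, C4-C6 breaks, C5-C6 rises to a double bond, and C5-N1 drops to a single bond. The reacting atoms make a ring of four atoms at the transition state. What we get is an amide nitrogen attached to an allene.

The one thing we change is the group on N1, hydrogen or methyl. It sits directly on an atom that gains a bond, at the receiving end of the migration.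

What would we say with only the drawings in hand? The forecaster reasoned that the lone pair on N1 attacks C4 and that N1 takes on partial positive character on the way. It argued that a methyl group on N1 should strengthen the nitrogen as a donor and should carry that developing charge with more comfort than a hydrogen. The forecaster thought that the group on N1 would stay clear of the acetyl group in both reactants and would leave the approach open. It expected the methyl member to react more easily, by a clear margin.

Now we need energies, and for these barriers are counted from the minimum at the reactant end of the path; unless something else is named they are given in electronic energy, in the gas phase, at ωB97M-V/def2-TZVP//B3LYP-D3(BJ)/def2-SVP. On which member it is, the blind forecast that the methyl member would have the lower barrier holds: the barrier in electronic energy above the minimum at the reactant end of the path at ωB97M-V/def2-TZVP//B3LYP-D3(BJ)/def2-SVP in the gas phase for the methyl member, 45.7 kcal/mol, is lower than that for the hydrogen member, 51.7 kcal/mol. For the size of the separation, the blind forecast of 3.0 kcal/mol for the gap by which the methyl member would lie below the other, both barriers taken in electronic energy above the minimum at the reactant end of the path at ωB97M-V/def2-TZVP//B3LYP-D3(BJ)/def2-SVP in the gas phase, came out 3.0 kcal/mol too small. Stated from one member to the other, the barrier in electronic energy above the minimum at the reactant end of the path at ωB97M-V/def2-TZVP//B3LYP-D3(BJ)/def2-SVP in the gas phase of the methyl member lies 6.0 kcal/mol below that of the hydrogen member.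

The methyl group stands on N1. The bond to ask about next is C4-N1, and then its partner C4-C6. A note on terms: bond orders are Wiberg bond orders in the IAO basis, at B3LYP-D3(BJ)/def2-SVP. In the optimised saddle points, the two members are about the same in the C4-N1 distance, the C4-C6 distance, the share of its change in bond order that C4-N1 has made and the share of its change in bond order that C4-C6 has made, all at the transition state.

That leaves where the step ends, and there the reaction energy in electronic energy between the minima at the two ends of the path at ωB97M-V/def2-TZVP//B3LYP-D3(BJ)/def2-SVP in the gas phase for the methyl member, 5.1 kcal/mol, is lower than that for the hydrogen member, 6.6 kcal/mol.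

We can also look at the geometry's own level. There the computation assigns a barrier of 48.9 kcal/mol in electronic energy above the minimum at the reactant end of the path at B3LYP-D3(BJ)/def2-SVP in the gas phase for the hydrogen member. Beside it we write a barrier of 43.0 kcal/mol in electronic energy above the minimum at the reactant end of the path at B3LYP-D3(BJ)/def2-SVP in the gas phase for the methyl member.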